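Question: for the rearrangement `C/[C:3](C[O:9][CH:4]=O)=[N:5]/N>>C[C@@:3]1([N:5](N)[CH:4]=O)C[O:9]1`, what would one forecast from the structures alone for the barrier, for the lengths at C4 and for the position of the transition state, and what does the calculation give for each?

On seeing the structures, the forecaster thought of an acyl transfer within one molecule, tied to a ring closure. The formyl carbon C4 leaves the ester oxygen O9 and goes to the hydrazone nitrogen N5, and O9 then binds to C3. In bonds: C4-N5 forms, C4-O9 breaks, C3-O9 forms. In the product `C[C@@:3]1([N:5](N)[CH:4]=O)C[O:9]1` O9, C3 and the methylene carbon make a ring of three atoms, and C3 also carries the methyl group. The four reacting atoms C3, N5, C4 and O9 close a ring of four atoms at the saddle point.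

The forecaster reasoned that the groups pull in opposite directions. The amino group on N5 should make that nitrogen a fair nucleophile toward C4, and the formyl group was thought to be easy to approach. Against this, the forecaster argued that the small ring costs energy to build. It reasoned that the double-bond character between C3 and N5 and the stabilisation of the ester would have to be given up before the amide pays anything back. With three bonds rearranging in a single motion and nothing to assist, the barrier was expected to lie above that of an ordinary acyl transfer.

For the geometry, the forecaster pictured a roughly tetrahedral C4 with both of its partial bonds stretched. The forecaster judged that the forming and the breaking side would balance, so the transition state should be central.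

Now the calculation, geometry before energy. At the saddle point the new bond to nitrogen appears as C4-N5 at 1.79 Å at the transition state, against C4-N5 at 1.37 Å at the product end of the path. The blind forecast of 1.95 Å for C4-N5 at the transition state is 0.16 Å longer than the calculated value. The ester bond starts with C4-O9 at 1.33 Å at the reactant end of the path and the optimised saddle point has C4-O9 at 1.76 Å at the transition state. On this bond, the forecast of 1.85 Å for C4-O9 is 0.09 Å longer than the calculated value and counts as a hit. The third bond of the ring stands with C3-O9 at 1.92 Å.

How far have the bonds come? A convention is needed here: by bond order is meant the Wiberg bond order in the IAO basis, by charge the IAO charge, at B3LYP-D3(BJ)/def2-SVP. For the acyl transfer itself, C4-N5 has covered 44% of the way to its product bond order at the transition state, and C4-O9 has covered 57% of the way to its product bond order. For the ring closure, C3-O9 has covered 35% of the way to its product bond order. On average the three forming and breaking bonds stand at 45% of their change in bond order, and the same analysis returns a synchronicity of 0.87 at the transition state. The path runs in one stage. Concerning the position along the path, the blind forecast that the transition state would be central holds: the transition state is central.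

What remains is the energy, and its convention comes with it: barriers are counted from the minimum at the reactant end of the path; unless something else is named they are given in electronic energy, in the gas phase, at ωB97M-V/def2-TZVP//B3LYP-D3(BJ)/def2-SVP. The product side comes with a 16.0 kcal/mol reaction energy in electronic energy between the minima at the two ends of the path at ωB97M-V/def2-TZVP//B3LYP-D3(BJ)/def2-SVP in the gas phase. The climb to the saddle point is a barrier in electronic energy above the minimum at the reactant end of the path at ωB97M-V/def2-TZVP//B3LYP-D3(BJ)/def2-SVP in the gas phase that comes to 71.0 kcal/mol. The blind forecast of 42.0 kcal/mol for the barrier in electronic energy above the minimum at the reactant end of the path at ωB97M-V/def2-TZVP//B3LYP-D3(BJ)/def2-SVP in the gas phase lies 29.0 kcal/mol under the calculated value.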